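In `C[C:2](=[CH2:8])[C:3]1(N)O[CH:1]1O` a three-membered ring joins C1, C3 and an oxygen atom. C1 carries a hydroxyl group and one hydrogen. C3 carries an amino group and is bonded to C2, which bears a methyl group and the terminal methylene carbon C8. The second reactant is `[H][H]`, and the product is the open-chain `C[C:2]([CH3:8])=[C:3](N)O[CH2:1]O`.

Reading reactant against product gives the changes. C1-Ha forms and C8-Hb forms, Ha-Hb breaks and C1-C3 breaks. C8-C2 drops to a single bond and C3-C2 rises to a double bond. The ring oxygen stays bonded to both C1 and C3, so the small ring opens into an ether link. At the saddle point the reacting atoms C1, C3, C2, C8, Hb and Ha form a ring of six atoms.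

The saddle point and the minima on both sides were optimised at B3LYP-D3(BJ)/def2-SVP in the gas phase; the other levels are single points on those structures. How high is the barrier for this step, and by how much does the number differ between levels? As a convention, unless something else is named, an energy here is an electronic energy at B3LYP-D3(BJ)/def2-SVP in the gas phase, and a barrier is counted from the separated molecules.

The shifts are taken from the level of the geometries. For the dispersion correction the calculation finds that at B3LYP-D3(BJ)/def2-SVP, in electronic energy, the D3(BJ) dispersion term lowers the barrier, counted from the separated molecules, by 3.2 kcal/mol. For the remaining level, set against B3LYP-D3(BJ)/def2-SVP, M06-2X/def2-TZVP//B3LYP-D3(BJ)/def2-SVP raises the barrier, counted from the separated molecules, by 10.5 kcal/mol, both in electronic energy in the gas phase.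

The barriers themselves then stand side by side: the barrier in electronic energy above the separated molecules in the gas phase, always with the saddle point and the minima on both sides as optimised at B3LYP-D3(BJ)/def2-SVP, comes to 48.0 kcal/mol at B3LYP-D3(BJ)/def2-SVP, 51.2 kcal/mol at B3LYP/def2-SVP and 58.5 kcal/mol at M06-2X/def2-TZVP.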